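`COc1ccc([C:2]2=[C:3](C)[CH2:7][N:1]=[N:4][CH2:6]2)cc1`

Start with what hangs on the reacting atoms. C2 carries a para-methoxyphenyl group, and C3 next to it carries a methyl group. C6 and C7 are methylene carbons, each with two hydrogens, and N1 and N4 carry nothing beyond their ring bonds. The reaction as drawn is `COc1ccc([C:2]2=[C:3](C)[CH2:7][N:1]=[N:4][CH2:6]2)cc1>>COc1ccc([C:2]([C:3](C)=[CH2:7])=[CH2:6])cc1.[N:1]#[N:4]`. The step drawn here, read from left to right, is a retro-Diels-Alder loss of dinitrogen from a 3,6-dihydropyridazine to a diene.

The left side is one molecule, with a six-membered ring of four carbons and two neighbouring nitrogens. The right side is two molecules: an open-chain diene and dinitrogen. In the reactant, C2 and C3 share the ring's carbon-carbon double bond, and N1 and N4 share its nitrogen-nitrogen double bond. C7 links C3 to N1, and C6 links C2 to N4.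

Two bonds break: C7-N1 and C6-N4, the two carbon-nitrogen bonds of the ring. Breaking them opens the ring and splits the molecule in two, with N1 and N4 in one piece and the carbons in the other. No pair of atoms that was unbonded in the reactant becomes bonded. The new bonding lies between atoms that were already neighbours. C7-C3 rises to a double bond, and C2-C6 rises to a double bond. C3-C2 drops to a single bond. N4-N1 rises to a triple bond, and that pair of nitrogens leaves as dinitrogen. The chain of the diene is C6, C2, C3, C7, with C6 and C7 as its two ends and C2 and C3 as its two inner carbons.

Reaction energies are differences between the separate, relaxed molecules of the two sides; the geometries come from B3LYP-D3(BJ)/def2-SVP and stay the same at both levels; the comparison is of electronic energies in the gas phase. From B3LYP-D3(BJ)/def2-SVP to ωB97M-V/def2-TZVP this step's reaction energy goes from -28.7 kcal/mol to -34.4 kcal/mol; the shift is -5.7 kcal/mol. In this class, with 345 steps counted, the median shift is -5.0 kcal/mol and eight of ten fall between -6.5 kcal/mol and -3.4 kcal/mol; this step is among those counted and lies inside that span. For a further step of this class, take 5.0 kcal/mol off the value at B3LYP-D3(BJ)/def2-SVP, and the result estimates its reaction energy at ωB97M-V/def2-TZVP, allowing 1.6 kcal/mol (how far the span above reaches from its median); it is the shift's spread that the margin measures: how near either level comes to the true value is another matter. This step by the rule: -28.7 kcal/mol less 5.0 kcal/mol comes to -33.7 kcal/mol, against -34.4 kcal/mol at ωB97M-V/def2-TZVP, 0.7 kcal/mol away, inside the margin.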